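The forecaster reasoned that the step would be an acyl shift that widens a five-membered ring to a six-membered one. The drawn structures allow that reading to be checked atom by atom. In `C/[C-:8]=[N+:7]1/NC=C[C:2]1=O` the ring nitrogen N7 carries a formal positive charge and is joined by a double bond to the exocyclic carbon C8, which bears a methyl group and the formal negative charge. C2 is the carbonyl carbon of the ring and is bonded directly to N7. In `C[c:8]1[c:2](=O)cc[nH][n:7]1` C8 has become a ring member between N7 and C2. Two bonds are involved: C2-C8 forms and C2-N7 breaks. The three reacting atoms make up a three-membered ring at the transition state.

What would one guess from that alone? The forecaster expected a very large driving force, since a charge-separated species would turn into a neutral conjugated ring. It reasoned that a step so strongly favourable should have a transition state close to the reactant. The forecaster thought that C8 would already be held near C2 by the ring, and that the positive nitrogen would keep C2 open to attack. It reasoned that an acyl group should move easily between neighbouring atoms, so the barrier was expected to be low. At the saddle point the forecaster pictured a new bond that would still be long, while the old bond would be stretched only slightly beyond a single bond.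

What has to be known to test this? Geometry comes before anything else. How long is the old bond to begin with, and how long the new one at the end? The calculation gives a C2-N7 distance of 1.50 Å at the reactant end of the path, and for the new bond a C2-C8 distance of 1.49 Å at the product end of the path. Between these two ends stands the saddle point, where the calculation finds lengths of 2.62 Å for C2-C8 and 2.47 Å for C2-N7 at the transition state. Is it a true saddle point of this motion? It has a single imaginary frequency of 324i cm-1, and of the stretching of the two forming and breaking bonds in the imaginary mode, C2-C8 makes up 58%.

Distances alone do not say how much bonding remains. A convention is needed for that: bond orders are Wiberg bond orders in the IAO basis and charges are IAO charges, at B3LYP-D3(BJ)/def2-SVP. The calculation then gives a bond order of 0.15 for C2-C8 at the transition state and a bond order of 0.14 for C2-N7. How far has each bond travelled? C2-N7 stands at 86% of its change in bond order, whereas C2-C8 stands at 10% of its change in bond order. As for the sequence, along the path C2-N7 changes before C2-C8, and along the path the bonds change in one stage. The measure of evenness comes out as a synchronicity of 0.21 at the transition state. Where, then, does the saddle point lie on the whole? On average the two forming and breaking bonds stand at 48% of their change in bond order at the transition state.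

Does charge move while the acyl carbon hangs between its two partners? The calculation puts 0.00 e on N7 at the reactant end of the path and -0.26 e on N7 at the transition state. On the acyl carbon it gives 0.38 e on C2 at the reactant end of the path and 0.43 e on C2 at the transition state.

Now the energies, and with them a second convention: unless something else is named, an energy here is an electronic energy at ωB97M-V/def2-TZVP on geometries from B3LYP-D3(BJ)/def2-SVP in the gas phase, and a barrier is counted from the minimum at the reactant end of the path. How large is the driving force? The calculation gives a reaction energy of -53.0 kcal/mol in electronic energy between the minima at the two ends of the path at ωB97M-V/def2-TZVP//B3LYP-D3(BJ)/def2-SVP in the gas phase. How high is the climb, and does the answer depend on the functional? On this one geometry the barrier in electronic energy above the minimum at the reactant end of the path in the gas phase comes to 38.2 kcal/mol at B3LYP-D3(BJ)/def2-SVP, 37.7 kcal/mol at M06-2X/def2-TZVP and 36.6 kcal/mol at ωB97M-V/def2-TZVP.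

The guesses can now be taken one at a time. On the height of the climb, the blind forecast of 16.0 kcal/mol for the barrier in electronic energy above the minimum at the reactant end of the path at ωB97M-V/def2-TZVP//B3LYP-D3(BJ)/def2-SVP in the gas phase came out 20.6 kcal/mol too low. On the new bond, the blind forecast of 2.10 Å for C2-C8 at the transition state came out 0.52 Å too short. On the old bond, the forecast of 1.58 Å for C2-N7 came out 0.89 Å too short. On the place of the saddle point along the path, the blind forecast that the transition state would be early does not hold: the saddle point is central.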